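As drawn, each reactant is a vinyl isocyanate: `C=C(C)N=C=O` in the methyl member and `C=C(O)N=C=O` in the hydroxy member. The labelled form of the reaction, `C[C:6]([N:1]=[C:7]=O)=[CH2:9]>>C[C:6]1=[N:1][C:7](=O)[CH2:9]1`, lets the ring closure be read directly. The methylene carbon C9 is joined to C6, C6 to N1, and N1 to the isocyanate carbon C7. The bond C9-C7 forms, and a ring of four atoms is closed. Along the way C6-C9 drops to a single bond, C6-N1 rises to a double bond, and N1-C7 drops to a single bond. The group that varies stands on C6. This atom takes no part in the new bond itself, but it sits next to C9 and belongs to two of the bonds whose order changes.

From the structures alone, the forecaster reasoned that electron density would move from C9 toward C7 during the closure. It reasoned that a partial positive charge should then develop on C6. The oxygen lone pair of the hydroxy group was expected to support that charge and to push density onto C9, while the methyl group was expected to do so only weakly. The forecaster thought that the hydroxy group might also stabilise the reactant, but it judged that this effect would count for less. The hydroxy member was therefore expected to close over the lower barrier, by a gap that the forecaster judged should be limited by a moderate polarisation.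

For the energies, what follows is electronic energy at ωB97M-V/def2-TZVP on geometries from B3LYP-D3(BJ)/def2-SVP in the gas phase wherever nothing else is named, with each barrier counted from the minimum at the reactant end of the path. On the question of which member closes over which barrier, the blind forecast that the hydroxy member would have the lower barrier holds: the barrier in electronic energy above the minimum at the reactant end of the path at ωB97M-V/def2-TZVP//B3LYP-D3(BJ)/def2-SVP in the gas phase for the hydroxy member, 29.7 kcal/mol, is lower than that for the methyl member, 38.9 kcal/mol. The barrier in electronic energy above the minimum at the reactant end of the path at ωB97M-V/def2-TZVP//B3LYP-D3(BJ)/def2-SVP in the gas phase of the hydroxy member lies 9.2 kcal/mol below that of the methyl member. As to the size of that separation, the blind forecast of 3.0 kcal/mol for the gap by which the hydroxy member would lie below the other, both barriers taken in electronic energy above the minimum at the reactant end of the path at ωB97M-V/def2-TZVP//B3LYP-D3(BJ)/def2-SVP in the gas phase, came out 6.2 kcal/mol too small.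

The bond to ask about next is C9-C7, at each saddle point. In the optimised structures, C9-C7 at the transition state of the hydroxy member, 2.06 Å, is longer than that bond at the transition state of the methyl member, 2.01 Å. For what follows, the bond orders are of Wiberg's kind, in the IAO basis, at B3LYP-D3(BJ)/def2-SVP. By that count, the share of its change in bond order that C9-C7 has made at the transition state of the methyl member, 46%, and that at the transition state of the hydroxy member, 44%, are about the same, and the transition state is central in both members. Where the step ends is the remaining question: the reaction energy in electronic energy between the minima at the two ends of the path at ωB97M-V/def2-TZVP//B3LYP-D3(BJ)/def2-SVP in the gas phase for the hydroxy member, 4.9 kcal/mol, is lower than that for the methyl member, 13.1 kcal/mol. At the level of the geometries themselves the methyl member has a 43.5 kcal/mol barrier in electronic energy above the minimum at the reactant end of the path at B3LYP-D3(BJ)/def2-SVP in the gas phase for the methyl member. The hydroxy member shows a 33.2 kcal/mol barrier in electronic energy above the minimum at the reactant end of the path at B3LYP-D3(BJ)/def2-SVP in the gas phase for the hydroxy member.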